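A: The forecaster saw the drawn structures, the list of bonds that change, the method and the medium. It saw no number from the calculation. The reaction is `C[C:8](C)([CH:7]=O)[CH2:9][OH:5]>>C[C:8](C)=[CH2:9].O=[CH:7][OH:5]`.

B: Then read the drawing for me.

A: In the reactant `C[C:8](C)([CH:7]=O)[CH2:9][OH:5]`, C8 carries two methyl groups, the aldehyde carbon C7 and the methylene carbon C9, and C9 carries the hydroxyl oxygen O5. In the products, O5 sits on C7 in `O=[CH:7][OH:5]`, and C8 and C9 share the double bond of `C[C:8](C)=[CH2:9]`. So C7-O5 forms, C8-C7 breaks, C9-O5 breaks, and C8-C9 rises to a double bond. The reacting atoms make a ring of four.

B: What did the forecaster make of that ring?

A: The forecaster reasoned that two sigma bonds would have to give while one sigma bond and one pi bond appear around a small ring with poor orbital overlap. It expected that to be costly. The forecaster thought the methyl groups would steady positive character growing at the carbon that bears them. The forecaster argued that the aldehyde carbon should be open to attack by the hydroxyl oxygen, and that the aldehyde oxygen could take up negative charge. Even with this help, it expected the ring to keep the barrier above that of a six-centre process.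

B: And the geometry?

A: The forecaster pictured bond making and bond breaking as balanced, with the new bond to oxygen expected to be partly made and the breaking carbon-carbon bond expected to be stretched to a like degree. It also assumed that the reaction would release no great amount of electronic energy. On both grounds the forecaster expected a central transition state.

B: Now the saddle point itself. Which lengths does it have?

A: The calculation gives lengths of 1.63 Å for C7-O5 and 1.85 Å for C8-C7 and 1.96 Å for C9-O5 at the transition state.

B: Lengths alone say little about how much bond is left. What measure do you use?

A: For that, the bond orders are of Wiberg's kind, in the IAO basis and the charges are IAO charges, at B3LYP-D3(BJ)/def2-SVP on the data set's geometries. The calculation gives a bond order of 0.64 for C7-O5 at the transition state, a bond order of 0.53 for C8-C7 and a bond order of 0.39 for C9-O5. The bond between the two alkene carbons shows a bond order of 1.27 for C8-C9.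

B: How far has each bond come?

A: In shares of the change, C7-O5 has made 56% of its change in bond order, and C8-C7 has made 45% of its change in bond order. For the third bond, C9-O5 has made 61% of its change in bond order. Over the set, the three forming and breaking bonds have made 54% of their change in bond order on average.

B: Where does the charge sit in the ring?

A: The calculation puts 0.34 e on C7 and -0.53 e on O5. The two carbons of the alkene carry -0.05 e on C8 and -0.06 e on C9.

B: Before any energy, state your convention.

A: Here it is: unless something else is named, an energy here is an electronic energy at B3LYP-D3/TZVP in the gas phase, and a barrier is counted from the reactant as the data set optimised it on its own. The energies are the RGD1 data set's own, at B3LYP-D3/TZVP; the set assigned the saddle point to this reaction with a trained classifier and reports no path followed from it at a DFT level; bond orders and charges are ours, at B3LYP-D3(BJ)/def2-SVP on the data set's geometries.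

B: How high is it?

A: The calculation gives a barrier of 59.7 kcal/mol in electronic energy at B3LYP-D3/TZVP in the gas phase (above the reactant as the data set optimised it on its own).

B: And the two sides against each other?

A: The calculation gives a reaction energy of 6.6 kcal/mol in electronic energy at B3LYP-D3/TZVP in the gas phase (between the molecules of the two sides, each as the data set optimised it on its own). For the way back it gives a 53.1 kcal/mol reverse barrier in electronic energy at B3LYP-D3/TZVP in the gas phase (above the separate products, each as the data set optimised it on its own).

B: Then the verdicts, one by one. The barrier?

A: On the height, the blind forecast of 58.0 kcal/mol for the barrier in electronic energy at B3LYP-D3/TZVP in the gas phase (above the reactant as the data set optimised it on its own) came out 1.7 kcal/mol too low, which counts as a hit.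

B: The place of the transition state?

A: On that, the blind forecast that the transition state would be central holds: the transition state is central.

B: The forming bond?

A: On its length, the blind forecast of 1.95 Å for C7-O5 at the transition state came out 0.32 Å too long.

B: And the carbon-carbon bond that breaks?

A: On its length, the forecast of 2.10 Å for C8-C7 came out 0.25 Å too long.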